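The step as drawn is `C=[CH:3][CH2:6][C:1](C)(C)[NH:5]O>>C[C:1](C)=[CH2:6].C=[CH:3][NH:5]O`. A class here gathers steps in which the same bonds change; in this step a carbon-nitrogen bond forms, a carbon-carbon bond breaks, a carbon-nitrogen bond breaks and a carbon-carbon single bond becomes a double bond; its fellow members are steps that start from one molecule, from two public data sets, recomputed here. For the class it counts which bonds change and which of them share an atom, nothing else in the molecule; no member has more than 10 non-hydrogen atoms.

C1 carries two methyl groups, and its other two bonds go to N5 and to the methylene carbon C6. N5 is the nitrogen of a hydroxylamine unit: beside C1 it bears one hydrogen and a hydroxyl group. C6 bears two hydrogens and links C1 to C3. C3 is the inner carbon of a vinyl group: it bears one hydrogen and a double bond to a terminal methylene carbon that carries no label. C6, C3 and that terminal carbon make up an allyl group on C1. The reactant is one open-chain molecule with no ring, and the step splits it into two molecules. Between the labelled atoms, one bond forms and two break. N5-C3 forms, which puts the nitrogen on the vinyl carbon. C6-C3 breaks, and C1-N5 breaks in the same step. C1-C6 rises to a double bond. At the saddle point the reacting atoms C1, C6, C3 and N5 form a ring of four atoms. The products are `[CH2:6]=[C:1](C)C`, an alkene with its new double bond at C1 and C6, and `C=[CH:3][NH:5]O`, whose nitrogen N5 now bears the vinyl group through C3.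

Counted from the minimum at the reactant end of the path: electronic energies, gas phase, geometries from B3LYP-D3(BJ)/def2-SVP throughout. +4.0 kcal/mol: by so much this step's barrier moves from B3LYP-D3(BJ)/def2-SVP, 73.7 kcal/mol, to ωB97M-V/def2-TZVP, 77.7 kcal/mol. The class's own record, 419 steps computed alike: a median move of +3.8 kcal/mol, eight of ten from +0.7 kcal/mol to +7.7 kcal/mol: this step lies inside that span. The class moves by +3.8 kcal/mol in the median, by less than its allowance; on a single step the median may help or not; for a next step of this class computed alike, add the class's median to its barrier at B3LYP-D3(BJ)/def2-SVP and allow 3.9 kcal/mol either way for the barrier at ωB97M-V/def2-TZVP: it held in eight of ten or more of these steps. With nothing added this step's barriers at B3LYP-D3(BJ)/def2-SVP and at ωB97M-V/def2-TZVP lie 4.0 kcal/mol apart; the sum with the median, 77.5 kcal/mol, is 0.2 kcal/mol off, within the allowance. This step belongs to the 419 steps counted.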